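Let us put the two structures on the board, `C[C:6]([C:5](=[O:3])[O:1]O)=[C:8](C)C` on the left and `C[C:6](=[C:5]=[O:3])[C:8](C)(C)[O:1]O` on the right, and begin where the forecaster began. The forecaster pictured a shift of the hydroperoxy group across a three-carbon frame. O1 sits on the acyl carbon C5 in the reactant and on C8 in the product. C8-O1 forms, C5-O1 breaks. C6-C8 drops to a single bond, and C5-C6 rises to a double bond. Four of the labelled atoms, C5, C6, C8 and O1, make up the ring at the transition state, and O3 stands outside it.

The forecaster reasoned that a four-centre migration of this kind would not be an easy concerted path. It reasoned that the lone pairs on O1 should ease the passage, and that the neighbouring peroxide oxygen should help O1 to leave C5. The forecaster thought that the two methyl groups on C8 would stabilise positive charge gathering there. A polarised, partly dissociative transition state was what it expected. The forecaster argued that the reactant would give up the conjugation of alkene and carbonyl, and that the product would carry a costly cumulated unit. It expected a high barrier on these counts. The forecaster inferred that the saddle point should be late, with the breaking bond expected to be the longer of the two and the forming bond expected to be somewhat shorter than that.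

Now we walk through what the calculation has, starting with geometry. For the new bond we need both of its marks: the optimised saddle point has C8-O1 measuring 1.84 Å at the transition state, and the path ends with C8-O1 measuring 1.44 Å at the product end of the path. On this distance, the blind forecast of 1.98 Å for C8-O1 at the transition state came out 0.14 Å too long, which counts as a hit.

Next we go to the old bond on the acyl carbon. The path starts with C5-O1 measuring 1.36 Å at the reactant end of the path, and at the top we find C5-O1 measuring 1.60 Å at the transition state. The forecast of 2.05 Å for C5-O1 came out 0.45 Å too long.

What moves at the saddle point? The structure carries a single imaginary frequency of 364i cm-1, and within that motion C8-O1 makes up 74% of the stretching of the two forming and breaking bonds in the imaginary mode.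

Lengths are one ruler, and we want a second. A word on definitions: bond orders are Wiberg bond orders in the IAO basis and charges are IAO charges, at B3LYP-D3(BJ)/def2-SVP. In the ring we read C8-O1 with a bond order of 0.48 at the transition state and C5-O1 with a bond order of 0.65. The carbon frame has C6-C8 with a bond order of 1.14 and C5-C6 with a bond order of 1.38, and outside the ring there is C5-O3 with a bond order of 1.75. Turned into progress, C8-O1 has made 51% of its change in bond order, and C5-O1 has made 40% of its change in bond order. We also note that along the path the bonds change in one stage. Where does that place the saddle point along the path? We have that on average the two forming and breaking bonds stand at 45% of their change in bond order at the transition state. The blind forecast that the transition state would be late does not hold: the saddle point is central.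

That leaves the energies, which we have kept for the end of the board. The convention, said once: barriers are counted from the minimum at the reactant end of the path; unless something else is named they are given in electronic energy, in the gas phase, at M06-2X/def2-TZVP//B3LYP-D3(BJ)/def2-SVP. From end to end the computed path has a reaction energy of 20.3 kcal/mol in electronic energy between the minima at the two ends of the path at M06-2X/def2-TZVP//B3LYP-D3(BJ)/def2-SVP in the gas phase. For the height of the saddle point we have three levels on the same structures. One of them yields a barrier in electronic energy above the minimum at the reactant end of the path at B3LYP-D3(BJ)/def2-SVP in the gas phase that comes to 52.9 kcal/mol. A second yields a barrier in electronic energy above the minimum at the reactant end of the path at ωB97M-V/def2-TZVP//B3LYP-D3(BJ)/def2-SVP in the gas phase that comes to 54.1 kcal/mol. The third level, the one we write in the corner of the board, yields a barrier in electronic energy above the minimum at the reactant end of the path at M06-2X/def2-TZVP//B3LYP-D3(BJ)/def2-SVP in the gas phase that comes to 57.1 kcal/mol. As to that height, the blind forecast of 42.0 kcal/mol for the barrier in electronic energy above the minimum at the reactant end of the path at M06-2X/def2-TZVP//B3LYP-D3(BJ)/def2-SVP in the gas phase came out 15.1 kcal/mol too low.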